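Study notes on one tetrazole step. What the forecaster could see: the two structures, the bonds that change, the level, the medium and what was asked. What it could not see: any energy, any length, any bond order, any charge. So I start where it started, with the drawing.

`C[n:5]1[n:8][n:7][c:9](-c2ccccc2-c2ccccc2)[n:2]1>>C[N-:5][N+:2]#[C:9]c1ccccc1-c1ccccc1.[N:8]#[N:7]`

The step drawn here, read from left to right, is a loss of dinitrogen from a 2,5-disubstituted tetrazole to a nitrile imine.

Reading the drawing: the reactant is a five-membered ring of four nitrogens and one carbon. N5 carries the methyl group and C9 carries the biphenyl group. Going round the ring, the atoms run N5, N8, N7, C9, N2 and back to N5. Two bonds break, C9-N7 and N5-N8. N7 and N8 leave as dinitrogen, with a triple bond between them. N5, N2 and C9 remain as an open chain, drawn with a formal negative charge on N5, a formal positive charge on N2 and a triple bond from N2 to C9.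

Now the forecaster's line of thought, kept short. The forecaster judged the substituted tetrazole to be a stable ring. It expected the nitrile imine to be a high-energy species, so the step should run uphill. The forecaster reasoned that an uphill step should have a late transition state. It expected both breaking bonds to be stretched a long way by then. For the height of the barrier, the forecaster argued that such rings needed strong heating to give up dinitrogen, and it reasoned from that to its figure. On the two lengths, the forecaster mistakenly thought C9-N7 the weaker ring bond, though a nitrogen-nitrogen bond such as N5-N8 is normally the weaker kind. It expected N5-N8 to stay the shorter of the two at the transition state, since the nitrogen-nitrogen framework should keep partial multiple-bond character until late. The forecaster concluded that the transition state would be late.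

Then the calculation, and a convention to fix before any energy: unless something else is named, an energy here is a free energy (low modes after Grimme, 1 M) at ωB97M-V/def2-TZVP on geometries from B3LYP-D3(BJ)/def2-SVP in the gas phase, and a barrier is counted from the reactant at its lowest located minimum.

How high is the climb? Going from the ring to the saddle point costs a barrier of 45.6 kcal/mol in free energy (low modes after Grimme, 1 M) above the reactant at its lowest located minimum at ωB97M-V/def2-TZVP//B3LYP-D3(BJ)/def2-SVP in the gas phase. The blind forecast of 38.0 kcal/mol for the barrier in free energy (low modes after Grimme, 1 M) above the reactant at its lowest located minimum at ωB97M-V/def2-TZVP//B3LYP-D3(BJ)/def2-SVP in the gas phase came out 7.6 kcal/mol too low.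

For the two ends of the step, the calculation has a reaction energy in free energy (low modes after Grimme, 1 M) between the separate, relaxed molecules of the two sides at ωB97M-V/def2-TZVP//B3LYP-D3(BJ)/def2-SVP in the gas phase that comes to 10.5 kcal/mol.

On to the geometry, one breaking bond at a time. Start with the carbon-nitrogen bond: the optimised structures have C9-N7 at 1.36 Å at the reactant end of the path and C9-N7 at 1.80 Å at the transition state. The forecast of 2.05 Å for C9-N7 came out 0.25 Å too long.

Then comes the ring's other breaking bond, with N5-N8 at 1.33 Å at the reactant end of the path and N5-N8 at 2.13 Å at the transition state. The forecast of 1.85 Å for N5-N8 came out 0.28 Å too short.

Bond orders are next, and a word on terms goes with them: the bond orders are of Wiberg's kind, in the IAO basis and the charges are IAO charges, at B3LYP-D3(BJ)/def2-SVP. The saddle point has C9-N7 with a bond order of 0.53 at the transition state and N5-N8 with a bond order of 0.35. The bond order of N5-N8 at the transition state, 0.35, is smaller than that of C9-N7, 0.53. In the pair of nitrogens on their way out there is N8-N7 with a bond order of 2.49 at the transition state, and the chain that remains has C9-N2 with a bond order of 1.83.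

Charges next, each atom at both points. The methyl-bearing nitrogen shows a charge of 0.15 e on N5 at the reactant end of the path and a charge of -0.17 e on N5 at the transition state. The ring carbon shows a charge of 0.16 e on C9 at the reactant end of the path and a charge of 0.09 e on C9 at the transition state. Of the two leaving atoms, N7 has a charge of -0.22 e on N7 at the reactant end of the path and a charge of -0.07 e on N7 at the transition state, while its partner has a charge of -0.10 e on N8 at the reactant end of the path and a charge of -0.06 e on N8 at the transition state.

Last question: where on the path does the saddle point sit? C9-N7 has covered 60% of the way to its product bond order, and N5-N8 has covered 74% of the way to its product bond order. The two breaking bonds have made 67% of their change in bond order on average, with a synchronicity of 0.90 at the transition state. Along the path the bonds change in one stage. The blind forecast that the transition state would be late holds: the saddle point is late.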